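The forecaster had the structures in front of it, the list of bonds that change, the level and the medium, and it was asked about the barrier, the bond lengths and the look of the transition state. It saw no number from the calculation itself. Drawn out, the step is `C[S@+:7]([CH2:2][CH:4]=[CH2:5])[CH-:1]c1ccc([N+](=O)[O-])cc1>>C[S:7][C@H:1](c1ccc([N+](=O)[O-])cc1)[CH2:5][CH:4]=[CH2:2]`.

The step drawn here, read from left to right, is a [2,3]-sigmatropic rearrangement of an allylic sulfonium or ammonium ylide.

Start by reading the drawing the way you would read any scheme. S7 holds three carbons: a methyl group, the allylic C2 and C1. C1 carries a single hydrogen, the para-nitrophenyl ring and a formal negative charge, and S7 carries a formal positive charge. The allyl chain runs from S7 through C2 and C4 to the terminal C5, and C1 hangs on the same sulfur as that chain. On the right-hand side, C1 is joined to C5, and S7 keeps the methyl group and C1. C5-C1 forms and C2-S7 breaks. C4-C2 rises to a double bond, and C5-C4 drops to a single bond. The formal charges on S7 and C1 are gone in the product, which is a neutral sulfide.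

The forecaster reasoned that going from a zwitterion to a neutral sulfide should be strongly downhill. That alone would pull the transition state toward the reactant side. The forecaster argued that the para-nitrophenyl group on C1 would spread the carbanion's charge into the ring and the nitro group. A ylide stabilized in that way should start lower in energy, and that should raise the barrier. The forecaster judged that nothing on the unsubstituted allyl group would get in the way of C5 and C1 meeting. The forecaster thought the positive sulfur would already weaken C2-S7, which should therefore stretch easily. C5-C1 was thought to stay well beyond a full bond at the transition state. The forecaster inferred its barrier from the downhill step and the stabilized nucleophile. The forecaster concluded that the transition state should be central.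

Now to the calculation, and to the energy of the step.

The setting, unless another is named: electronic energy, ωB97M-V/def2-TZVP//B3LYP-D3(BJ)/def2-SVP, the gas phase, with a barrier measured from the reactant at its lowest located minimum.

The calculation gives a -46.2 kcal/mol reaction energy between the reactant and the product, each at its lowest located minimum, in electronic energy at ωB97M-V/def2-TZVP//B3LYP-D3(BJ)/def2-SVP in the gas phase. How high is the climb between those two ends? The path has to clear a barrier of 6.6 kcal/mol above the reactant at its lowest located minimum, in electronic energy at ωB97M-V/def2-TZVP//B3LYP-D3(BJ)/def2-SVP in the gas phase. The blind forecast of 16.0 kcal/mol for the barrier in electronic energy above the reactant at its lowest located minimum at ωB97M-V/def2-TZVP//B3LYP-D3(BJ)/def2-SVP in the gas phase proved 9.4 kcal/mol too high.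

Next comes the geometry, beginning with the bond to sulfur. The path opens with C2-S7 measuring 1.99 Å at the reactant end of the path and passes through C2-S7 measuring 2.29 Å at the transition state. The forecast of 2.35 Å for C2-S7 proved 0.06 Å too long, which counts as a hit.

What about the new bond? It appears as C5-C1 measuring 1.54 Å at the product end of the path, and the optimised saddle structure has C5-C1 measuring 2.81 Å at the transition state. The forecast of 2.30 Å for C5-C1 proved 0.51 Å too short.

Lengths tell you where the atoms sit, while charges and bond orders tell you where the electrons have gone. Charges are IAO charges and bond orders are Wiberg bond orders in the IAO basis, at B3LYP-D3(BJ)/def2-SVP.

Take the two atoms that carry the formal charges in the drawing. On sulfur the path shows S7 with a charge of 0.69 e at the reactant end of the path and then S7 with a charge of 0.54 e at the transition state. On the carbanion carbon it shows C1 with a charge of -0.52 e at the reactant end of the path and then C1 with a charge of -0.43 e at the transition state.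

The bonds on the reacting atoms come next. The bonds being made and broken stand as C5-C1 with a bond order of 0.16 and C2-S7 with a bond order of 0.43. Inside the allyl chain the calculation has C4-C2 with a bond order of 1.29 and C5-C4 with a bond order of 1.70.

How far along is each of the two main bonds? C5-C1 has covered 11% of the way to its product bond order, and C2-S7 has covered 37% of the way to its product bond order. At the transition state, C5-C1 is less advanced than C2-S7. The two forming and breaking bonds have made 24% of their change in bond order on average at the transition state.

On the look of the transition state as a whole, the blind forecast that the transition state would be central does not hold: the saddle point is early.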